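What can be read off the drawing before any number is asked for? The reactant is `C[CH:3]([O:1][OH:8])[CH:7](C)C`. C3 carries a methyl group, a hydrogen, the oxygen O1 and the carbon C7. O1 is bonded to O8, and O8 holds the hydrogen H8. C7 carries two methyl groups and a hydrogen of its own. The products are `C/[CH:3]=[O+:1]/[O-:8]` and `C[CH2:7]C`. Three things have to happen as drawn: C3-C7 breaks, O8-H8 breaks, and C7-H8 forms. C3-O1 rises to a double bond. The reacting atoms C7, C3, O1, O8 and H8 make up a ring of five atoms in the transition state.

What would someone say who had the structures alone? The forecaster reasoned that two sturdy bonds are given up for one bond to hydrogen and a weak pi system, so it expected the products to lie above the reactant. It reasoned that the transition state should therefore come late. The forecaster thought the peroxide oxygen a poor giver of hydrogen to carbon, and it expected the cyclic arrangement to be awkward, so it guessed a barrier of corresponding height. The forecaster argued that C7 would become receptive to H8 only once the link to C3 had stretched, so O8-H8 should change before C7-H8. The forecaster pictured the motions as coupled and expected a path in one stage.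

Two conventions have to be fixed before these ideas can be tested. On energies, barriers are counted from the minimum at the reactant end of the path; unless something else is named they are given in electronic energy, in the gas phase, at B3LYP-D3(BJ)/def2-SVP. On bonding, by bond order is meant the Wiberg bond order in the IAO basis.

Where do the atoms stand in the opening part of the stretch, and what has been paid there? The calculation gives this answer: 25% into the stretch of the path in which the bonds change, the electronic energy at B3LYP-D3(BJ)/def2-SVP in the gas phase stands at 46.3 kcal/mol above the minimum at the reactant end of the path; C7-H8 is 1.80 Å long (bond order 0.08), O8-H8 is 0.99 Å long (0.78), C3-C7 is 2.09 Å long (0.75).

The next thing to know is where the top of the path is. According to the calculation, the transition state lies at 51% of the stretch of the path in which the bonds change. On the position: the blind forecast that the transition state would be late does not hold: judged by how far the bond changes have come, the transition state is central.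

How high is that top? The calculation finds a 66.2 kcal/mol barrier in electronic energy above the minimum at the reactant end of the path at B3LYP-D3(BJ)/def2-SVP in the gas phase. With the second method on the same geometry it finds a 70.8 kcal/mol barrier in electronic energy above the minimum at the reactant end of the path at ωB97M-V/def2-TZVP//B3LYP-D3(BJ)/def2-SVP in the gas phase. On the height: the blind forecast of 50.0 kcal/mol for the barrier in electronic energy above the minimum at the reactant end of the path at B3LYP-D3(BJ)/def2-SVP in the gas phase came out 16.2 kcal/mol too low.

What about the two bonds to H8 at the top? The calculation says that O8-H8 and C7-H8 are about equally far along at the transition state. Along the whole stretch, O8-H8 reaches half of its change at 50% of the stretch of the path in which the bonds change, and C7-H8 reaches half of its change at 51% of that stretch. On the sequence: the blind forecast that O8-H8 would change before C7-H8 along the path stays open: the calculation does not settle it.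

Beyond the top, the places to look are H8 between its two partners and the gap between C3 and C7. The calculation shows that 75% into the stretch of the path in which the bonds change, the electronic energy at B3LYP-D3(BJ)/def2-SVP in the gas phase stands at 57.7 kcal/mol above the minimum at the reactant end of the path; C7-H8 is 1.11 Å long (bond order 0.80), O8-H8 is 1.67 Å long (0.11), C3-C7 is 2.50 Å long (0.09).

One question remains, namely how many stages the path has. On the shape of the path: the blind forecast that the path would run in one stage holds: the path has a single stage.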